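Student: Which bonds change when this cyclobutanone comes apart, and how far can I rely on one barrier for it?

Tutor: Begin with the groups that sit on the reacting atoms, as the drawing gives them: `O=[C:1]1[CH2:4][C@@H:3](c2ccccn2)[CH2:2]1>>O=[C:1]=[CH2:4].c1ccc([CH:3]=[CH2:2])nc1`. As drawn, from left to right, this step is a [2+2] cycloreversion of a cyclobutanone to a ketene and an alkene.

Take the left side. The reactant is one molecule with a ring of four carbon atoms, and a pyridine ring is attached to it. C1 is the carbonyl carbon: it carries the oxygen by a double bond, and its two ring neighbours are C2 and C4, both methylene groups. C3 is the one ring atom that has no bond to C1. It is bonded to C2 and C4, carries one hydrogen, and bears the pyridine ring, joined through the ring carbon next to the pyridine nitrogen. The carbonyl group therefore sits on C1 and the pyridine ring on C3, while C2 and C4 carry only hydrogen beyond their ring bonds.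

Now the changes. Two bonds break, C4-C3 and C2-C1, and these two share no atom. No connection appears between atoms that were unbonded in the reactant. The four-membered ring is gone on the right side, where two molecules stand. C4-C1 rises to a double bond, and this makes the ketene: C1 now bears the oxygen and C4, with a double bond to each, and C4 is a terminal methylene. C3-C2 rises to a double bond, and this makes the alkene: C3 keeps its hydrogen and the pyridine ring, and C2 is a terminal methylene.

On geometries from B3LYP-D3(BJ)/def2-SVP throughout: electronic energies in the gas phase, with barriers from the reactant at its lowest located minimum. Between B3LYP-D3(BJ)/def2-SVP and B3LYP-D3(BJ)/def2-TZVP this step's barrier moves by -3.7 kcal/mol: from 43.8 kcal/mol to 40.1 kcal/mol. That move has a median of -3.5 kcal/mol in its class (43 steps computed alike) and runs from -4.3 kcal/mol to -3.1 kcal/mol in eight of ten: this step lies inside that span. For a next step of this class computed alike: add the class's median to the barrier at B3LYP-D3(BJ)/def2-SVP and allow for 0.8 kcal/mol: in eight of ten or more of these steps the sum lay that near the barrier at B3LYP-D3(BJ)/def2-TZVP. This step's own sum, 40.3 kcal/mol, misses its barrier at B3LYP-D3(BJ)/def2-TZVP by 0.2 kcal/mol: within the allowance; without the median added the miss is 3.7 kcal/mol; this step is itself among the 43 steps counted. This step's barrier is better taken from ωB97M-V/def2-TZVP, which on the same geometries gives 52.3 kcal/mol.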